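Notes to self on the ring closure of `C=C/C=C\C(=O)c1ccc(C#N)cc1` to `N#Cc1ccc(C2=CC=CCO2)cc1`, forecast before calculation.

The forecaster thought of a pericyclic ring closure as soon as it saw the chain. It pictured the carbonyl oxygen at one end and the terminal methylene at the other end joining up. The forecaster reasoned that the inner double bond is already drawn cis, so that no isomerisation would be needed beforehand. The chain was expected to need only a folding that lets the oxygen lone pair and the methylene carbon overlap.

On the barrier, the forecaster argued from two sides. The cyano-substituted aryl group was expected to make the oxygen a poorer nucleophile, but the forecaster thought that the same group would help the product side through conjugation with the new ring double bond. The forecaster concluded that the net effect of the aryl group on the barrier would be slight. It reasoned that the oxygen version should close more easily than an all-carbon triene, since a strong carbon-oxygen bond is made and the lone pair takes part.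

On the geometry, the forecaster expected the new bond to be still long at the saddle point, as it thought usual when a sigma bond between heavy atoms grows out of a pericyclic array. The forecaster assumed that the reaction would be close to thermoneutral. From that it inferred a transition state placed centrally between the two sides.

Now the structures themselves, with labels: `N#Cc1ccc([C:3](/[CH:1]=[CH:7]\[CH:5]=[CH2:9])=[O:2])cc1>>N#Cc1ccc([C:3]2=[CH:1][CH:7]=[CH:5][CH2:9][O:2]2)cc1`. O2 sits on C3, which also carries the aryl ring. The chain runs from C3 through C1, C7 and C5 to the methylene C9. C9-O2 forms, and that closes the ring. In the drawing, C5-C7 rises to a double bond and C1-C3 rises to a double bond. C9-C5 drops to a single bond, C7-C1 drops to a single bond, and C3-O2 drops to a single bond. The product ring has six members, one of them oxygen.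

What does the path look like in the calculation? The path runs in one stage, and the saddle point has a single imaginary frequency of 456i cm-1.

How long is the new bond there? The optimised saddle point shows a C9-O2 distance of 1.98 Å at the transition state, to be set beside a C9-O2 distance of 1.43 Å at the product end of the path. For this distance, the blind forecast of 2.08 Å for C9-O2 at the transition state was 0.10 Å too long, which counts as a hit.

Next question: how high is the climb? Convention for my own later reading: the level is ωB97M-V/def2-TZVP//B3LYP-D3(BJ)/def2-SVP in the gas phase and the energies are given in electronic energy, unless something else is named; a barrier is counted from the reactant at its lowest located minimum. The closure has a barrier in electronic energy above the reactant at its lowest located minimum at ωB97M-V/def2-TZVP//B3LYP-D3(BJ)/def2-SVP in the gas phase that comes to 22.0 kcal/mol. The blind forecast of 22.0 kcal/mol for the barrier in electronic energy above the reactant at its lowest located minimum at ωB97M-V/def2-TZVP//B3LYP-D3(BJ)/def2-SVP in the gas phase was exactly right, which counts as a hit. The two sides are linked by a -3.6 kcal/mol reaction energy in electronic energy between the separate, relaxed molecules of the two sides at ωB97M-V/def2-TZVP//B3LYP-D3(BJ)/def2-SVP in the gas phase. At this level, the closure is more downhill than the nearly thermoneutral reaction that the forecaster assumed.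

Then the question of how far the bonds have come at the top. One more convention: bond orders are Wiberg bond orders in the IAO basis and charges are IAO charges, at B3LYP-D3(BJ)/def2-SVP. The analysis has a bond order of 1.44 for C9-C5 at the transition state, a bond order of 1.43 for C7-C1 and a bond order of 1.50 for C3-O2. Alongside these stand a bond order of 1.41 for C5-C7 and a bond order of 1.27 for C1-C3. The new bond carries a bond order of 0.37 for C9-O2, and C9-O2 stands at 37% of its change in bond order.

The charges at the two ends, for completeness. C9 goes from a charge of -0.23 e on C9 at the reactant end of the path to a charge of -0.10 e on C9 at the transition state. O2 goes from a charge of -0.42 e on O2 at the reactant end of the path to a charge of -0.39 e on O2 at the transition state.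

Last item, the place of the saddle point along the path: the blind forecast that the transition state would be central does not hold: the transition state is early.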